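I start with the drawn molecule, `C[C@@H:7](C(F)(F)C(F)(F)F)/[CH:6]=[CH:9]\[CH:5]=[CH2:8]`. C7 is the stereocentre. It carries a methyl group, a pentafluoroethyl group, the hydrogen H7 and a four-carbon chain with two double bonds. One double bond joins C6 and C9, and the other joins C5 and C8. C8 is a methylene end.

What has to move? Here is the step: `C[C@@H:7](C(F)(F)C(F)(F)F)/[CH:6]=[CH:9]\[CH:5]=[CH2:8]>>C/[C:7](C(F)(F)C(F)(F)F)=[CH:6]/[CH:9]=[CH:5]\[CH3:8]`. H7-C7 breaks. H7-C8 forms. C7-C6 rises to a double bond, and so does C9-C5. C6-C9 drops to a single bond, and so does C5-C8. I commit to this reading: one hydrogen travels from one end of the chain to the other.

Now the fork. The rival step, `C[C@@H:7](C(F)(F)C(F)(F)F)/[CH:6]=[CH:9]\[CH:5]=[CH2:8]>>C/[C:7](C(F)(F)C(F)(F)F)=[CH:6]\[CH:9]=[CH:5]/[CH3:8]`, changes the very same bonds. The paths go by the names of their products. The ZZ-alkenes path ends at `[CH3:8]/[CH:5]=[CH:9]\[CH:6]=[C:7](\C)C(F)(F)C(F)(F)F`, with the pentafluoroethyl group cis to C9 across C7-C6. The EZ-alkenes path ends at `[CH3:8]/[CH:5]=[CH:9]\[CH:6]=[C:7](/C)C(F)(F)C(F)(F)F`, with the methyl group cis to C9 and the pentafluoroethyl group trans.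

What should separate them? The forecaster reasoned that both paths would pass through one electronic arrangement. It reasoned that the difference would come from the two groups on C7 alone. The forecaster pictured one group pointing inward at the transition state and the other pointing outward. In the forecaster's view the inward group would end up cis to C9. That would put the methyl group inward on the EZ-alkenes path. It would put the pentafluoroethyl group inward on the ZZ-alkenes path, and its fluorines would press against the hydrogens on C8 and, the forecaster mistakenly thought, the one on C6, which in fact lies beside the outward group. The forecaster judged that this inward placement would cost energy. The forecaster thought that a transition state short of planar would soften the penalty. The forecaster expected that the EZ-alkenes path would have the lower barrier, and it expected a definite gap between the two.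

I turn to the energies and fix my zero. Barriers are counted from the reactant at its lowest located minimum; unless something else is named they are given in electronic energy, in the gas phase, at ωB97M-V/def2-TZVP//B3LYP-D3(BJ)/def2-SVP. The blind forecast that the EZ-alkenes path would have the lower barrier holds: the barrier in electronic energy above the reactant at its lowest located minimum at ωB97M-V/def2-TZVP//B3LYP-D3(BJ)/def2-SVP in the gas phase on the ZZ-alkenes path, 42.4 kcal/mol, is higher than that on the EZ-alkenes path, 40.6 kcal/mol. On the size of the gap, the blind forecast of 2.5 kcal/mol for the gap by which the EZ-alkenes path would lie below the other, both barriers taken in electronic energy above the reactant at its lowest located minimum at ωB97M-V/def2-TZVP//B3LYP-D3(BJ)/def2-SVP in the gas phase, came out 0.7 kcal/mol too large, which counts as a hit.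

I set the two paths side by side once more. The barrier in electronic energy above the reactant at its lowest located minimum at ωB97M-V/def2-TZVP//B3LYP-D3(BJ)/def2-SVP in the gas phase of the ZZ-alkenes path lies 1.8 kcal/mol above that of the EZ-alkenes path, and the EZ-alkenes path is favoured over the ZZ-alkenes path, of the paths computed.

Next I look inside the transition states, and I need a scale for the bonds: bond orders are Wiberg bond orders in the IAO basis, at B3LYP-D3(BJ)/def2-SVP. I begin with the ZZ-alkenes path. H7-C7 and H7-C8 are about equally far along at the ZZ-alkenes transition state. Now I take the rival path. At the EZ-alkenes transition state, H7-C7 and H7-C8 are about equally far along. Where does the saddle point sit along the way? The transition state is central in both paths. Do the two paths part in their bond changes? The two paths are about the same in the mean share of their change in bond order that the two forming and breaking bonds have made, the share of its change in bond order that H7-C8 has made, the share of its change in bond order that H7-C7 has made and the synchronicity, all at the transition state.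

Now the reaction energies. The reaction energy in electronic energy between the separate, relaxed molecules of the two sides at ωB97M-V/def2-TZVP//B3LYP-D3(BJ)/def2-SVP in the gas phase on the ZZ-alkenes path, -0.1 kcal/mol, is higher than that on the EZ-alkenes path, -1.8 kcal/mol.

One check remains: the method that supplied the geometries. The barrier in electronic energy above the reactant at its lowest located minimum at B3LYP-D3(BJ)/def2-SVP in the gas phase on the EZ-alkenes path, 36.7 kcal/mol, and that on the ZZ-alkenes path, 37.5 kcal/mol, are about the same.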